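Student: How do I think this step through from the drawing alone?

Tutor: What does it take to stitch these two molecules into one ring? Begin with the structures: `CC(C)/[CH:2]=[S+:9]/[O-:6].C/[CH:4]=[CH:5]/CC#N>>CC(C)[C@H:2]1[S:9][O:6][C@H:4](C)[C@H:5]1CC#N`. As drawn, from left to right, this step is a 1,3-dipolar cycloaddition of a sulfine (a thiocarbonyl oxide) to an alkene. This sulfine has two forms, and this step starts from the one with the larger group on carbon across from the oxygen; its barrier and reaction energy count from that form alone. Now name the players: partner A is `CC(C)/[CH:2]=[S+:9]/[O-:6]`, which bears C2, O6 and S9, and partner B is `C/[CH:4]=[CH:5]/CC#N`, which bears C4 and C5.

Read the drawing atom by atom. C2 carries the isopropyl group and is double-bonded to S9, which holds O6; S9 has a formal plus charge and O6 a formal minus charge. C4 carries the methyl group, and C5 carries a methylene group bearing the cyano group. Two bonds form, C2-C5 and O6-C4, and the product is a five-membered ring of C2, S9, O6, C4 and C5. C2-S9 drops to a single bond, and C5-C4 drops to a single bond.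

So what does the transition state look like, and how much of each new bond exists there? One word on terms: the bond orders are of Wiberg's kind, in the IAO basis and the charges are IAO charges, at B3LYP-D3(BJ)/def2-SVP. The optimised structure has 2.21 Å for C2-C5 and 2.18 Å for O6-C4 at the transition state, and the product has C2-C5 at 1.55 Å at the product end of the path and O6-C4 at 1.43 Å. Turning to bond orders, the bond order of O6-C4 at the transition state, 0.31, is smaller than that of C2-C5, 0.39. Put as progress, the two forming bonds have made 35% of their change in bond order on average at the transition state. And the bonds already in place? Here the calculation has a C2-S9 bond order of 1.30, a C5-C4 bond order of 1.49 and an S9-O6 bond order of 1.13. Where does this structure lie between reactants and product? This is an early transition state, and along the path the bonds change in one stage.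

Which partner gives electrons? The frontier orbitals offer two pairings, and the gap from the HOMO of partner B to the LUMO of partner A at B3LYP-D3(BJ)/def2-SVP, 5.5 eV, is smaller than the gap from the HOMO of partner A to the LUMO of partner B at B3LYP-D3(BJ)/def2-SVP, 6.4 eV. The charges speak to the same question: partner B has given up 0.09 e of charge at the transition state, and partner A has taken up 0.09 e of charge at the transition state.

Now the energies, with their convention: energies are given in electronic energy at ωB97M-V/def2-TZVP//B3LYP-D3(BJ)/def2-SVP in the gas phase and a barrier is counted from the complex of the two partners, unless something else is named. What does it cost to bend each partner into shape? The electronic distortion energy of partner B at B3LYP-D3(BJ)/def2-SVP in the gas phase, 9.5 kcal/mol, is smaller than that of partner A, 13.7 kcal/mol. Against that stands an electronic interaction energy of -14.9 kcal/mol between the two distorted partners at the transition state at B3LYP-D3(BJ)/def2-SVP in the gas phase. How high is the climb for this step? The calculation gives a barrier that comes to 22.7 kcal/mol in electronic energy above the complex of the two partners at ωB97M-V/def2-TZVP//B3LYP-D3(BJ)/def2-SVP in the gas phase. And where does the step end? It ends with a reaction energy that comes to -30.0 kcal/mol in electronic energy between the minima at the two ends of the path at ωB97M-V/def2-TZVP//B3LYP-D3(BJ)/def2-SVP in the gas phase.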